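`COC[C:4]([C-:8](C#N)[N+:2](C(C)C)=[CH2:9])=[O:1]`

A: Look at what sits around the reacting centres. C8 carries a cyano group and is bonded to N2; N2 carries an isopropyl group and the methylene end C9; next to C8 stands the carbonyl carbon C4, with O1 and a methoxymethyl group. C8 has a formal minus charge and N2 a formal plus charge. The step as drawn: `COC[C:4]([C-:8](C#N)[N+:2](C(C)C)=[CH2:9])=[O:1]>>COC[C:4]1=[C:8](C#N)[N:2](C(C)C)[CH2:9][O:1]1`

B: Which bonds change in the drawing?

A: C9-O1 forms. C4-O1 drops to a single bond, N2-C9 drops to a single bond, and C8-C4 rises to a double bond. The product as drawn holds a five-membered ring and carries no formal charges.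

A: As drawn, from left to right, this step is a ring closure of an acyl azomethine ylide to a 4-oxazoline.

B: How high is the saddle point between the two ends? And what happens to that height when the kind of energy changes?

A: Here the level is ωB97M-V/def2-TZVP//B3LYP-D3(BJ)/def2-SVP in the gas phase, energies are told in electronic energy and a barrier is measured from the reactant at its lowest located minimum, save where something else is named. The step has a barrier of 6.6 kcal/mol at ωB97M-V/def2-TZVP//B3LYP-D3(BJ)/def2-SVP in the gas phase, in electronic energy, above the reactant at its lowest located minimum.

B: That is the bare electronic energy. What is the next term?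

A: Zero-point energy is the vibrational energy that a molecule keeps even in its lowest state. With it, the calculation arrives at a barrier of 6.8 kcal/mol at ωB97M-V/def2-TZVP//B3LYP-D3(BJ)/def2-SVP in the gas phase, in electronic energy with zero-point energy, above the reactant at its lowest located minimum.

B: And enthalpy?

A: Enthalpy brings a barrier of 6.3 kcal/mol at ωB97M-V/def2-TZVP//B3LYP-D3(BJ)/def2-SVP in the gas phase, in enthalpy, above the reactant at its lowest located minimum.

B: Free energy?

A: Here the step comes out with a barrier of 7.4 kcal/mol at ωB97M-V/def2-TZVP//B3LYP-D3(BJ)/def2-SVP in the gas phase, in free energy (harmonic, 1 atm), above the reactant at its lowest located minimum.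

B: How far does the barrier move at B3LYP-D3(BJ)/def2-SVP?

A: The barrier, counted from the reactant at its lowest located minimum, moves by 0.8 kcal/mol when free energy (harmonic, 1 atm) takes the place of electronic energy at B3LYP-D3(BJ)/def2-SVP in the gas phase: the two values count as about the same.

B: What of the low modes?

A: Treated after Grimme, they give a barrier of 7.2 kcal/mol at ωB97M-V/def2-TZVP//B3LYP-D3(BJ)/def2-SVP in the gas phase, in free energy (low modes after Grimme, 1 atm), above the reactant at its lowest located minimum.

B: And the standard state?

A: The harmonic treatment with a molar standard state comes to a barrier of 7.4 kcal/mol at ωB97M-V/def2-TZVP//B3LYP-D3(BJ)/def2-SVP in the gas phase, in free energy (harmonic, 1 M), above the reactant at its lowest located minimum. The Grimme treatment with that same state comes to a barrier of 7.2 kcal/mol at ωB97M-V/def2-TZVP//B3LYP-D3(BJ)/def2-SVP in the gas phase, in free energy (low modes after Grimme, 1 M), above the reactant at its lowest located minimum.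

B: Where does the step lead?

A: The step shows a reaction energy of -4.0 kcal/mol at B3LYP-D3(BJ)/def2-SVP in the gas phase, in electronic energy, between the minima at the two ends of the path. It also has a reaction energy of -10.3 kcal/mol at ωB97M-V/def2-TZVP//B3LYP-D3(BJ)/def2-SVP in the gas phase, in electronic energy, between the minima at the two ends of the path.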